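Two new bonds have to be made in `CC[c:11]1[n:7][n:9][cH:4][n:1][n:6]1.CO[C:8]#[CH:5]>>CC[C@:11]12[N:7]=[N:9][C@H:4]([N:1]=[N:6]1)[C:8](OC)=[CH:5]2`: C11-C5 and C4-C8. As drawn, no bond has to break outright, and all six ring atoms stay bonded to their neighbours. In the six-membered ring of `CC[c:11]1[n:7][n:9][cH:4][n:1][n:6]1`, C11 carries the ethyl group and C4 carries a hydrogen, with N7 and N9 on one side between them and N1 and N6 on the other. In `[CH:5]#[C:8]OC`, C8 carries the methoxy group and C5 carries a hydrogen. C11 is therefore joined to the hydrogen-bearing end of the alkyne, and C4 to the methoxy-bearing end.

What happens to the bonds of the ring? C11-N6, C11-N7, N1-C4 and N9-C4 drop to single bonds, while N6-N1 and N7-N9 rise to double bonds. C5-C8, a triple bond in the alkyne, ends as a double bond. C11 now has four single bonds, to the ethyl group, N6, N7 and C5. C4 has four as well, to its hydrogen, N1, N9 and C8. The product `CC[C@:11]12[CH:5]=[C:8](OC)[C@H:4]([N:9]=[N:7]1)[N:1]=[N:6]2` is a bicycle with C11 and C4 as bridgeheads and three two-atom bridges between them.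

As drawn, from left to right, this step is a Diels-Alder reaction of an azine with an alkyne.

Where was the saddle point located? The saddle point and the minima on both sides were optimised at B3LYP-D3(BJ)/def2-SVP, and every other level here is a single point on those geometries. Energies are given in electronic energy at B3LYP-D3(BJ)/def2-SVP in the gas phase and a barrier is counted from the separated molecules, unless something else is named.

What does the first of the other levels do to the barrier? Set against B3LYP-D3(BJ)/def2-SVP, PBE0-D3(BJ)/def2-TZVP//B3LYP-D3(BJ)/def2-SVP moves the barrier, counted from the separated molecules, by 0.3 kcal/mol: the two values count as about the same; both barriers are in electronic energy in the gas phase.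

And the second? Set against B3LYP-D3(BJ)/def2-SVP, ωB97X-D/6-311+G(d,p)//B3LYP-D3(BJ)/def2-SVP raises the barrier, counted from the separated molecules, by 5.2 kcal/mol; both barriers are in electronic energy in the gas phase.

How high, then, is the barrier itself at each level? The geometry's own level gives this step a barrier that comes to 12.5 kcal/mol above the separated molecules, in electronic energy at B3LYP-D3(BJ)/def2-SVP in the gas phase. The first single point gives it a barrier that comes to 12.2 kcal/mol above the separated molecules, in electronic energy at PBE0-D3(BJ)/def2-TZVP//B3LYP-D3(BJ)/def2-SVP in the gas phase. The second single point gives it a barrier that comes to 17.7 kcal/mol above the separated molecules, in electronic energy at ωB97X-D/6-311+G(d,p)//B3LYP-D3(BJ)/def2-SVP in the gas phase.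

What lies between the two sides of the reaction, once the bicycle has formed? The geometry's own level assigns the step a reaction energy of -48.3 kcal/mol between the separate, relaxed molecules of the two sides, in electronic energy at B3LYP-D3(BJ)/def2-SVP in the gas phase. The first single point assigns it a reaction energy of -53.3 kcal/mol between the separate, relaxed molecules of the two sides, in electronic energy at PBE0-D3(BJ)/def2-TZVP//B3LYP-D3(BJ)/def2-SVP in the gas phase. The second single point assigns it a reaction energy of -48.0 kcal/mol between the separate, relaxed molecules of the two sides, in electronic energy at ωB97X-D/6-311+G(d,p)//B3LYP-D3(BJ)/def2-SVP in the gas phase.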